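Look at the reacting atoms as they are drawn in `O[C:4](O)=[O:3].C=[C:7](C)[NH:8]N>>C=[C:7](C)[O:3][C:4](O)(O)[NH:8]N`. On the left stands carbonic acid, `[O:3]=[C:4](O)O`. Its central carbon, C4, carries two hydroxyl groups and a double bond to O3, and it bears no hydrogen. Beside it stands `C=[C:7](C)[NH:8]N`, a hydrazine with an isopropenyl group on one nitrogen. What sits on C7? A methyl group, a methylene end joined by a double bond, and N8. And on N8? One hydrogen and a terminal amino group. This step takes these two molecules to a single one.

By its class are meant the steps of two public data sets, computed anew, that share its pattern of bonds formed, broken and changed in order between the same elements.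

So which bonds change, and between which atoms? Start at N8, which is bonded to C7 in the hydrazine. N8-C7 breaks. In the same step N8-C4 forms, giving the nitrogen a new carbon partner. Now turn to O3. C4-O3 drops to a single bond, and C7-O3 forms. What do the four reacting atoms make at the saddle point? N8, C4, O3 and C7 form a ring of four atoms there. And what stays out of the change? The two hydroxyl groups on C4 stay in place, as do the methyl group, the methylene end and its double bond at C7, and the amino group on N8. Each hydrogen stays on its own atom.

The product is `C=[C:7](C)[O:3][C:4](O)(O)[NH:8]N`. Its new links are an oxygen bridge from C7 to C4 and a bond from C4 to N8. C4 now bears four single bonds, to O3, to N8 and to its two hydroxyl groups, and C7 bears O3 in place of N8.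

Gas phase, electronic energies, barriers from the separated molecules; the geometries come from B3LYP-D3(BJ)/def2-SVP. 61.5 kcal/mol at M06-2X/def2-TZVP, 59.5 kcal/mol at ωB97M-V/def2-TZVP: this step's barrier moves by -2.0 kcal/mol between the two. Its class, 121 steps computed alike, has a median of -1.0 kcal/mol for that change, with eight of ten from -2.4 kcal/mol to -0.1 kcal/mol: this step lies inside that span. Add the class's median to a barrier at M06-2X/def2-TZVP: in eight of ten or more of these steps the sum lay within 1.4 kcal/mol of the barrier at ωB97M-V/def2-TZVP; on a next step of the class allow for as much. For this step too the sum came within the allowance: 60.5 kcal/mol, 1.0 kcal/mol from its barrier at ωB97M-V/def2-TZVP; with nothing added the two barriers lie 2.0 kcal/mol apart; this step is itself among the 121 steps counted.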